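Start with the groups on the metal in this step: `CC(C)=CCC/C(C)=C/C[C@]1(C)C(=O)S[C@@H](C)[C:1]1=[O:5].[IrH+:7]<-1<-2<-3<-4<-5([N:4](S(C)(=O)=O)CC[NH2:6]5)<-[c]5([c]4(C)[c]1([c-]3([c]52C)C)C)C>>CC(C)=CCC/C(C)=C/C[C@]1(C)C(=O)S[C@@H](C)[C@H:1]1[OH:5].[Ir+:7]<-1<-2<-3<-45(<-[c]6(C)[c]4([c]3([c]2([c-]61C)C)C)C)[NH:6]CC[N:4]5S(C)(=O)=O`. At the start Ir7 bears pentamethylcyclopentadienyl and a mesylated ethylenediamine. Ir7 also carries the hydride H7, N6 carries H6, and the mesyl group sits on N4. The step is the reduction of a carbonyl group by an iridium hydride and the amine bound beside it. The carbonyl C1-O5 belongs to a five-membered ring holding sulfur, with a methyl-bearing carbon on one side and, on the other, a quaternary carbon that carries a methyl group and an unsaturated chain. Behind the coordinates and energies stands OrbMol v2 (a neural network potential). By the drawing, C1-H7 and O5-H6 form, and Ir7-H7 and N6-H6 break. This is a single step of the cycle, from a complex treated as already formed. The whole is neutral, as the charges drawn on the metal and on its ring cancel. The two drawn molecules lie together as a single complex at the start and at the end.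

The forecaster had the drawing, the kind of step, the method and a note on the starting form, but no number. The forecaster took the metal hydride as rich in electrons, fed by the methyl-bearing ring and by the anionic N4, though the mesyl group tempered that donation. It reasoned that this made H7 a good hydride donor, while the somewhat more electrophilic metal acidified H6 on N6, giving a matched pair set for concerted outer-sphere delivery to the carbonyl. It judged C1 quite electrophilic, with withdrawing neighbours and a strained five-membered ring, and expected a reduced barrier and an early saddle point. Against this, the forecaster reasoned that the quaternary carbon with its methyl and long chain hindered approach and met the ring methyls, while dispersion contact from the chain might deepen the starting minimum a little. The forecaster took the gas-phase start as a complex held by a hydrogen bond from N6-H6 to O5, with a modest barrier above it. Hydride movement was expected to lead proton movement in an asynchronous but concerted step, leaving Ir7-H7 only a little stretched and C1-H7 still long at the transition state.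

OrbMol v2 was fitted to ωB97M-V/def2-TZVPD, and a small network taught at this level on like steps corrected its electronic energies. The electronic energies contain no zero-point energy, and a hydrogen moves in this step. Barriers are counted from the starting minimum, as gas-phase electronic energy. The calculation returns a climb of 14.2 kcal/mol to the saddle point. One arrangement and conformer of the partners was followed, and a lower one is not ruled out. The end lies at 0.5 kcal/mol against the start, which counts as level. At the transition state the hydride lies nearer to carbon than to the metal but still bridges both, and the proton is on the move. Ir7-H7 is 1.58 Å in the starting form and 1.95 Å at the top of the barrier. N6-H6 is 1.02 Å in the starting form and 1.15 Å at the top of the barrier. C1-H7 passes from 1.21 Å at the top of the barrier to 1.10 Å in the final form. O5-H6 is 0.98 Å in the final form. The saddle-point length of O5-H6 is left out, as the method fixes it less well. Around those hydrogens, the frame moves too. O5-C1 stands at 1.32 Å at the top of the barrier, against 1.21 Å in the starting form and 1.41 Å in the final form. Ir7-N6 runs from 2.15 Å in the starting form to 2.10 Å at the top of the barrier and to 1.99 Å in the final form. At the top of the barrier Ir7-N4 reads 2.08 Å; it is 2.15 Å in the starting form and 2.00 Å in the final form. The angle Ir7-H7-C1 is 154° at the top of the barrier, and the angle N6-H6-O5 is 166° at the top of the barrier. Now the forecast meets the calculation. On the barrier the forecaster gave 11.0 kcal/mol, which is 3.2 kcal/mol too low. On Ir7-H7 at the saddle point the forecaster said 1.71 Å, which is 0.24 Å too short. On C1-H7 at the saddle point the forecaster gave 1.65 Å, which is 0.44 Å too long.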